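A forecaster handed these two structures would think first of the ring that they must close. The step as drawn: `CC(=O)[C:8](C)=[N+:7]=[N-:5].C1COC([C:3]#[CH:2])O1>>CC(=O)[C@:8]1(C)[N:7]=[N:5][C:3](C2OCCO2)=[CH:2]1`. The step drawn here, read from left to right, is a 1,3-dipolar cycloaddition of a diazo compound to an alkyne. Partner A is `CC(=O)[C:8](C)=[N+:7]=[N-:5]`, which bears N5, N7 and C8, and partner B is `[CH:2]#[C:3]C1OCCO1`, which bears C2 and C3.

Read off the drawing, C8 carries a methyl group and an acetyl group and is joined to N7, which is joined to N5. In partner B the alkyne runs from C2, which bears a hydrogen, to C3, which bears the dioxolane ring. Two bonds form, C8-C2 and N5-C3, and a ring of five atoms closes. What has to be known about that closure? Three things: how long the new bonds are at the saddle point, where that point lies on the path, and how high it stands.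

The forecaster reasoned that C8 would act as the nucleophilic end of the dipole. It reasoned that the unsubstituted alkyne carbon C2 would be the most accessible end of the alkyne. N5 would then have to reach the acetal-bearing carbon C3, which should be the more electron-rich end. The forecaster expected C8-C2 to be clearly shorter than N5-C3 at the saddle point. It also expected the methyl and acetyl groups on C8 to keep even C8-C2 from being very short. The forecaster argued that the acetyl group would pull electron density out of the dipole. It judged that neither partner would be strongly polarized toward the other, and it concluded that the barrier should be moderate. The forecaster reasoned that two new sigma bonds should make the step strongly downhill. It expected an early transition state with both new bonds still long.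

Start with the distances. How far apart are C8 and C2 at the saddle point? The optimised structure has C8-C2 at 2.20 Å at the transition state. The forecast of 2.30 Å for C8-C2 came out 0.10 Å too long, which counts as a hit. And N5 and C3? Here the calculation finds N5-C3 at 2.25 Å. The forecast of 2.50 Å for N5-C3 came out 0.25 Å too long. A distance needs an end point to be read against. The finished ring has C8-C2 at 1.50 Å at the product end of the path and N5-C3 at 1.42 Å.

A length leaves open how much bonding is present, and that needs a measure: by bond order is meant the Wiberg bond order in the IAO basis, by charge the IAO charge, at B3LYP-D3(BJ)/def2-SVP. What bond order do the new bonds carry? In the calculation, the bond order of C8-C2 at the transition state, 0.31, and that of N5-C3, 0.28, are about the same. And the bonds that must give way? The computed structure shows C8-N7 with a bond order of 1.24 at the transition state, C2-C3 with a bond order of 2.52 and N7-N5 with a bond order of 2.27. How far toward the product have the new bonds travelled? C8-C2 has covered 31% of the way to its product bond order at the transition state, and N5-C3 has covered 25% of the way to its product bond order. On average the two forming bonds stand at 28% of their change in bond order, with a synchronicity of 0.89 at the transition state. The blind forecast that the transition state would be early holds: the saddle point is early.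

What happens to the charge at the two carbons that meet? C8 carries a charge of -0.10 e on C8 at the reactant end of the path and a charge of 0.00 e on C8 at the transition state. The alkyne end C2 has a charge of -0.19 e on C2 at the reactant end of the path and a charge of -0.23 e on C2 at the transition state. Which pair of frontier orbitals lies closer? The gap from the HOMO of partner B to the LUMO of partner A at B3LYP-D3(BJ)/def2-SVP, 5.4 eV, is smaller than the gap from the HOMO of partner A to the LUMO of partner B at B3LYP-D3(BJ)/def2-SVP, 7.1 eV. Is there an intermediate on the way? The path has a single stage.

Before any height can be named, the convention has to be fixed: unless something else is named, barriers are counted from the complex of the two partners and given in electronic energy, in the gas phase, at PBE0-D3(BJ)/def2-TZVP//B3LYP-D3(BJ)/def2-SVP. How much energy separates the two ends? The step comes out with a -47.7 kcal/mol reaction energy between the minima at the two ends of the path, in electronic energy at PBE0-D3(BJ)/def2-TZVP//B3LYP-D3(BJ)/def2-SVP in the gas phase. Does the medium move the barrier? At B3LYP-D3(BJ)/def2-SVP, in electronic energy, the SMD (solvation model based on density) continuum model of acetonitrile in place of the gas phase moves the barrier, counted from the complex of the two partners, by 0.0 kcal/mol: the two values count as about the same. At B3LYP-D3(BJ)/def2-SVP, in electronic energy, the SMD (solvation model based on density) continuum model of toluene in place of the gas phase moves the barrier, counted from the complex of the two partners, by 0.3 kcal/mol: the two values count as about the same. That leaves the question of how the height depends on the method. One set of structures, the saddle point and the minima on both sides as optimised at B3LYP-D3(BJ)/def2-SVP, gives a barrier in electronic energy above the complex of the two partners in the gas phase of 19.2 kcal/mol at B3LYP-D3(BJ)/def2-SVP, 17.6 kcal/mol at PBE0-D3(BJ)/def2-SVP, 21.7 kcal/mol at ωB97X-D/6-311+G(d,p), 22.6 kcal/mol at ωB97X-D/def2-TZVP and 18.1 kcal/mol at PBE0-D3(BJ)/def2-TZVP. The blind forecast of 19.0 kcal/mol for the barrier in electronic energy above the complex of the two partners at PBE0-D3(BJ)/def2-TZVP//B3LYP-D3(BJ)/def2-SVP in the gas phase came out 0.9 kcal/mol too high, which counts as a hit.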